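The forecaster could see the drawn structures, the bonds that change, the level of theory and the medium, and it could see no number of the calculation. The step as drawn is `C1CC[CH:7]=[N+:2]([O-:3])C1.COCC[C:8]#[CH:4]>>COCC[C:8]1=[CH:4][C@H:7]2CCCC[N:2]2[O:3]1`. The step drawn here, read from left to right, is a 1,3-dipolar cycloaddition of a nitrone to an alkyne. Partner A is `[O-:3][N+:2]1=[CH:7]CCCC1`, which bears N2, O3 and C7, and partner B is `[CH:4]#[C:8]CCOC`, which bears C4 and C8. The drawing of partner A shows a six-membered ring in which N2 carries a formal positive charge, O3 a formal negative charge, and C7 a double bond to N2. The drawing of partner B shows a terminal triple bond between C4, which bears hydrogen, and C8, which bears the methoxyethyl chain. Two bonds form, C7-C4 and O3-C8. The product holds a new five-membered ring that shares C7-N2 with the six-membered ring. C7-N2 drops to a single bond, and C4-C8 drops to a double bond.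

The forecaster reasoned that the saturated chain on C8 would leave the alkyne essentially unactivated. The barrier should then be set mainly by the intrinsic interaction between dipole and alkyne. The forecaster expected the loss of translational and rotational freedom, as two molecules combine, to place the free-energy barrier above the electronic one. The forecaster reasoned that turning an alkyne into an alkene within a ring, while forming two sigma bonds, would make the step strongly exothermic. The transition state should therefore sit on the early side, with long forming bonds.

In the calculation, the path has a single stage. Its saddle point has a single imaginary frequency of 424i cm-1. The optimised structure has C7-C4 at 2.15 Å at the transition state. The forecast of 2.25 Å for C7-C4 came out 0.10 Å too long, which counts as a hit. The path goes on to C7-C4 at 1.51 Å at the product end of the path. For the other forming bond, the optimised structure has O3-C8 at 2.13 Å at the transition state. The forecast of 2.32 Å for O3-C8 came out 0.19 Å too long. From there the bond runs on to O3-C8 at 1.37 Å at the product end of the path.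

Bond orders give a second view of the same structure, and by bond order is meant the Wiberg bond order in the IAO basis, by charge the IAO charge, at B3LYP-D3(BJ)/def2-SVP. The forming bonds carry a C7-C4 bond order of 0.37 at the transition state and an O3-C8 bond order of 0.30. The bonds already present in the partners carry a C7-N2 bond order of 1.36, a C4-C8 bond order of 2.47 and an O3-N2 bond order of 1.21. Counted as progress, C7-C4 has made 37% of its change in bond order, and O3-C8 has made 29% of its change in bond order. The two forming bonds have made 33% of their change in bond order on average. The same structure has a synchronicity of 0.88 at the transition state. On its place along the path, the blind forecast that the transition state would be early holds: the transition state is early.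

The frontier orbitals come next. Partner A has the HOMO of partner A at -5.6 eV at B3LYP-D3(BJ)/def2-SVP and the LUMO of partner A at -0.4 eV at B3LYP-D3(BJ)/def2-SVP. Partner B has the HOMO of partner B at -6.8 eV at B3LYP-D3(BJ)/def2-SVP and the LUMO of partner B at 0.9 eV at B3LYP-D3(BJ)/def2-SVP. The gap from the HOMO of partner A to the LUMO of partner B at B3LYP-D3(BJ)/def2-SVP, 6.5 eV, and the gap from the HOMO of partner B to the LUMO of partner A at B3LYP-D3(BJ)/def2-SVP, 6.4 eV, are about the same.

The remaining questions concern energy. Here the level is ωB97M-V/def2-TZVP//B3LYP-D3(BJ)/def2-SVP in the gas phase, energies are told in free energy (low modes after Grimme, 1 M) and a barrier is measured from the separated molecules, save where something else is named. Bending the partners toward their shapes at the saddle point comes at a cost, and the electronic distortion energy of partner A at B3LYP-D3(BJ)/def2-SVP in the gas phase, 13.4 kcal/mol, and that of partner B, 13.4 kcal/mol, are about the same. Contact between the bent partners then brings an electronic interaction energy of -17.7 kcal/mol between the two distorted partners at the transition state at B3LYP-D3(BJ)/def2-SVP in the gas phase. The 13.4 kcal/mol of electronic energy to distort partner A, the 13.4 kcal/mol of electronic energy to distort partner B and the electronic interaction energy of -17.7 kcal/mol between them add up to the barrier of 9.1 kcal/mol in electronic energy above the separated molecules at B3LYP-D3(BJ)/def2-SVP in the gas phase. For the step as a whole, the calculation gives a -32.1 kcal/mol reaction energy at ωB97M-V/def2-TZVP//B3LYP-D3(BJ)/def2-SVP in the gas phase, in free energy (low modes after Grimme, 1 M), between the separate, relaxed molecules of the two sides. The climb to the saddle point comes out as a 28.1 kcal/mol barrier at ωB97M-V/def2-TZVP//B3LYP-D3(BJ)/def2-SVP in the gas phase, in free energy (low modes after Grimme, 1 M), above the separated molecules. The blind forecast of 25.0 kcal/mol for the barrier in free energy (low modes after Grimme, 1 M) above the separated molecules at ωB97M-V/def2-TZVP//B3LYP-D3(BJ)/def2-SVP in the gas phase came out 3.1 kcal/mol too low.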